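What sits on the reacting atoms of `C=C/[CH:8]=[N+:3](/C)[O-:1].C[C:9]#[C:5]C(F)F>>C=C[C@@H:8]1[N:3](C)[O:1][C:5](C(F)F)=[C:9]1C`?

As drawn, from left to right, this step is a 1,3-dipolar cycloaddition of a nitrone to an alkyne.

In the nitrone, C8 carries one hydrogen and a vinyl group and is double-bonded to N3. N3 carries a methyl group and the formal positive charge, and O1, bonded to N3, carries the formal negative charge. In the alkyne, the triple bond C9-C5 has a methyl group on C9 and a difluoromethyl group on C5.

Which bonds change between these atoms? Two bonds form, C8-C9 and O1-C5. C8-N3 drops to a single bond, and C9-C5 drops to a double bond.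

What is new in the product? It holds a five-membered ring of C8, N3, O1, C5 and C9, and the formal charges are gone. C8 is now a saturated ring carbon, bonded to N3 and C9 and bearing its hydrogen and the vinyl group. O1 now bridges N3 and C5, and N3 is a neutral ring nitrogen. C5 and C9 are the two carbons of the ring's double bond.

Counted from the complex of the two partners: electronic energies, gas phase, geometries from B3LYP-D3(BJ)/def2-SVP throughout. The barrier of this step: 19.4 kcal/mol at B3LYP-D3(BJ)/def2-SVP; 21.5 kcal/mol at B3LYP-D3(BJ)/def2-TZVP; the move, +2.1 kcal/mol. The median move among 55 steps of its class computed alike is +1.9 kcal/mol; between +1.3 kcal/mol and +2.7 kcal/mol fall eight of ten moves: this step lies inside that span. The barrier at B3LYP-D3(BJ)/def2-TZVP of a next step computed alike is estimated by its barrier at B3LYP-D3(BJ)/def2-SVP with the class's median added, give or take 0.8 kcal/mol: in the class itself that held for eight of ten or more of the steps. If nothing is added, this step's barrier at B3LYP-D3(BJ)/def2-SVP is 2.1 kcal/mol off the one at B3LYP-D3(BJ)/def2-TZVP; the sum with the median is 21.3 kcal/mol, 0.2 kcal/mol the distance left: within the allowance. This step is itself among the 55 steps counted.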